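`C/[CH:9]=[CH:1]/[CH2:5][S:4][C:6]#[N:7]>>C[C@@H:9]([CH:1]=[CH2:5])[N:7]=[C:6]=[S:4]`

`O=[N+]([O-])c1ccc(/[CH:9]=[CH:1]/[CH2:5][S:4][C:6]#[N:7])cc1>>O=[N+]([O-])c1ccc([C@H:9]([N:7]=[C:6]=[S:4])[CH:1]=[CH2:5])cc1`

The two reactions shown share their class: either one, taken from left to right as drawn, is a [3,3]-sigmatropic rearrangement of an allylic cyanate or thiocyanate to an isocyanate or isothiocyanate.

One group separates the two structures: C9 bears a methyl group in the methyl member and a 4-nitrophenyl group in the 4-nitrophenyl member. The left-hand side of each reaction is an allylic thiocyanate. Its chain runs from C9 through C1 to the methylene carbon C5, with a double bond between C9 and C1, and C5 carries S4, which is bonded to the cyano group of C6 and N7. The right-hand side of each reaction is an isothiocyanate, attached through N7 to C9, and its chain ends in a terminal alkene at C5. Here the N7-C9 bond is new, and the S4-C5 bond is gone. C1-C9 drops to a single bond and C1-C5 rises to a double bond. C6-S4 rises to a double bond, while N7-C6, a triple bond on the left-hand side, is a double bond on the right-hand side. On each side the changed group stands directly on C9, an atom whose bonds change. On the right-hand side C9 bears four different substituents: hydrogen, the changed group, C1 and N7. In the 4-nitrophenyl member, C9 is attached to one carbon of the benzene ring, and the nitro group stands on the ring carbon opposite it, further off from the atoms whose bonds change.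

Right-hand side less left-hand side, taken between the reactant and the product, each at its lowest located minimum: that is either member's reaction energy; the four reaction energies are electronic energies, computed for the gas phase; the structures of reactants and products were optimised once, at B3LYP-D3(BJ)/def2-SVP, and both levels use them; a difference of 1.0 kcal/mol or less is too close to call; above that, the lower reaction energy is the more negative or less positive one. Taken at B3LYP-D3(BJ)/def2-SVP, the reaction energy is -10.2 kcal/mol in the methyl member's case and -6.1 kcal/mol in the 4-nitrophenyl member's; the two differ by 4.1 kcal/mol, with the methyl member the lower. At ωB97M-V/def2-TZVP the reaction energy of the methyl member is -3.1 kcal/mol and that of the 4-nitrophenyl member -0.4 kcal/mol: a difference of 2.7 kcal/mol, and the methyl member lies lower. The difference, the 4-nitrophenyl member's reaction energy less the methyl member's, is itself a reaction energy: that of a formal exchange, the 4-nitrophenyl member's reaction run forwards and the methyl member's run backwards. Putting ωB97M-V/def2-TZVP in place of B3LYP-D3(BJ)/def2-SVP shifts the methyl member's reaction energy by +7.1 kcal/mol and the 4-nitrophenyl member's by +5.7 kcal/mol; the difference reads +4.1 kcal/mol at B3LYP-D3(BJ)/def2-SVP and +2.7 kcal/mol at ωB97M-V/def2-TZVP and so changes by 1.4 kcal/mol. In this class, where 206 pairs of 148 reactions are counted, one reaction energy shifts by 4.2 kcal/mol and a pair's difference by 0.5 kcal/mol (median sizes); in eight pairs out of ten the difference changes by 1.3 kcal/mol at most; for the 152 pairs that can be ranked at B3LYP-D3(BJ)/def2-SVP, the ranking at ωB97M-V/def2-TZVP is the same in 146, reversed in none and too close to call in 6; that count includes this pair. For a pair of the class that was not counted, no correction is applied: the difference at B3LYP-D3(BJ)/def2-SVP is taken over at ωB97M-V/def2-TZVP, and eight times out of ten that misses by 1.3 kcal/mol or less; the lower member stays the lower in 146 of 152 pairs that can be ranked; for a single reaction energy the median shift is 4.2 kcal/mol, two times the difference's 0.5 kcal/mol or more; agreement between the two settings is counted; the accuracy of either level is a separate matter. Carried over unchanged, this pair's difference would be off by 1.4 kcal/mol, outside the 1.3 kcal/mol allowed; and the methyl member keeps the lower reaction energy from B3LYP-D3(BJ)/def2-SVP to ωB97M-V/def2-TZVP.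

How often such an estimate holds was counted on some computed cases of the class; for further cases it may hold less often.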